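Which bonds have to be made and broken, and between which labelled atoms, in `C=C[C:8](=O)[C:2](=[O:7])[NH:9]O>>[O+:7]#[C-:2].C=C[C:8](=O)[NH:9]O`? This step is classed by the bonds that change in it: a carbon-nitrogen bond forms, a carbon-carbon bond breaks, a carbon-nitrogen bond breaks and a carbon-oxygen double bond becomes a triple bond; the other members are steps that start from one molecule, taken from a public data set and computed anew, that share this pattern. For the class it counts which bonds change and which of them share an atom, nothing else in the molecule; no member has more than 10 non-hydrogen atoms.

What does the starting molecule hold at these atoms? In `C=C[C:8](=O)[C:2](=[O:7])[NH:9]O` a vinyl group stands on the ketone carbon C8. C8 also carries its own oxygen and is joined to C2, the carbonyl carbon whose oxygen is O7. C2 is joined in turn to N9, and N9 bears one hydrogen and a hydroxyl group.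

Which bonds do the labels name? C2 is the atom between C8 and N9. C2-C8 breaks and N9-C2 breaks, and N9-C8 forms, a new bond between two atoms that are not bonded in the reactant.

What do the reacting atoms form at the saddle point? There C2, C8 and N9 form a three-membered ring, and O7 lies outside it.

What is new in the products? `[C-:2]#[O+:7]` is carbon monoxide: C2 and O7 are joined by a triple bond, with a formal negative charge on C2 and a formal positive charge on O7. In `C=C[C:8](=O)[NH:9]O` the new bond is N9-C8, and C8 and N9 each bear the other where each bore C2.

The two barriers are taken from the minimum at the reactant end of the path; one level serves throughout, B3LYP-D3(BJ)/def2-SVP in the gas phase, for geometries and harmonic frequencies too; in this class one molecule passes through the saddle point. The energy that vibrations keep at absolute zero, the zero-point energy, differs between starting point and saddle point: that difference is added to the electronic barrier. This step's barrier is 65.1 kcal/mol in electronic energy and 62.4 kcal/mol with zero-point energy: a correction of -2.7 kcal/mol. Among 61 steps of this class the correction runs from -3.6 kcal/mol to -2.3 kcal/mol in four cases of five, with -3.0 kcal/mol as its median; the step told here lies inside that range. For a further step of the class: its electronic barrier less 3.0 kcal/mol, margin 0.7 kcal/mol: enough in at least four of five counted steps. On this step the rule predicts 62.1 kcal/mol, the calculation finds 62.4 kcal/mol, 0.3 kcal/mol away, inside the margin.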